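`O=[C:8]1[NH:5]C[C@@H:9]1[CH3:2]`

Five bonds have to change as drawn. C2-H9 forms and C9-N5 forms, while C9-H9 breaks, N5-C8 breaks and C2-C9 breaks. The reactant is `C[C@H]1CNC1=O`, with labels `O=[C:8]1[NH:5]C[C@@H:9]1[CH3:2]`, and the products are `C` and `O=C=C1CN1`.

What do the structures say about these atoms? In the reactant a four-membered ring holds C8, N5, a methylene carbon and C9. C8 carries the carbonyl oxygen. C9 carries both the methyl carbon C2 and the hydrogen H9. The two groups that leave C9 end up joined to each other, which gives methane. N5 lets go of the carbonyl carbon and binds C9, so the ring of the second product has three members: C9, the methylene carbon and N5. C8 stays outside that ring, attached to C9 and to its oxygen.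

Two sets of changes share the atom C9. One set takes the methyl group and H9 away from it. The other moves N5 from C8 to C9. Do these sets change together or one after the other? Where on the path does the transition state lie, and how high is it?

To follow the bonds a measure is needed: bond orders are Wiberg bond orders in the IAO basis. For the energies, the level is B3LYP-D3(BJ)/def2-SVP in the gas phase and the energies are given in electronic energy, unless something else is named; a barrier is counted from the minimum at the reactant end of the path.

The place to look is near the top of the climb, at the three bonds around H9 and C2 and at the two bonds of N5. The calculation finds that at 24% of the stretch of the path in which the bonds change the electronic energy at B3LYP-D3(BJ)/def2-SVP in the gas phase is 99.2 kcal/mol above the minimum at the reactant end of the path, with C2-H9 at 1.22 Å (bond order 0.57), C9-N5 at 1.98 Å (0.20), C9-H9 at 1.37 Å (0.38), N5-C8 at 1.45 Å (0.98), C2-C9 at 2.31 Å (0.35).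

Where is the transition state? According to the calculation, the transition state lies at 27% of the stretch of the path in which the bonds change. For its height the calculation gives a barrier of 99.3 kcal/mol in electronic energy above the minimum at the reactant end of the path at B3LYP-D3(BJ)/def2-SVP in the gas phase. Single-point energies on the same geometries give a barrier of 100.5 kcal/mol in electronic energy above the minimum at the reactant end of the path at ωB97M-V/def2-TZVP//B3LYP-D3(BJ)/def2-SVP in the gas phase.

What is the sequence of the two sets? The calculation finds that along the path C2-C9 changes before C9-N5. For the hydrogen the finding is that along the path N5-C8 lags behind C9-H9.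

What remains to be looked at beyond the transition state is the nitrogen: its distance to C8, its distance to C9, and the methane carbon's distance to C9. In the calculation, at 75% of the stretch of the path in which the bonds change the electronic energy at B3LYP-D3(BJ)/def2-SVP in the gas phase is 89.6 kcal/mol above the minimum at the reactant end of the path, with C2-H9 at 1.10 Å (bond order 0.97), C9-N5 at 1.71 Å (0.70), C9-H9 at 2.46 Å (0.01), N5-C8 at 1.80 Å (0.42), C2-C9 at 3.03 Å (0.01).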